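`C=C/[CH:5]=[CH:4]\[CH:2]=[CH:9]/[CH2:7]c1ccoc1`

One group changes, and it sits on C7: a 3-furyl ring in one member, a cyclobutyl ring in the other. The rest of the chain is the same. I write the 3-furyl reaction down: `C=C/[CH:5]=[CH:4]\[CH:2]=[CH:9]/[CH2:7]c1ccoc1>>C=C[CH2:5]/[CH:4]=[CH:2]\[CH:9]=[CH:7]\c1ccoc1`. Now the cyclobutyl one: `C=C/[CH:5]=[CH:4]\[CH:2]=[CH:9]/[CH2:7]C1CCC1>>C=C[CH2:5]/[CH:4]=[CH:2]\[CH:9]=[CH:7]\C1CCC1`. The labels are the same in both members.

I read the drawing. H7 leaves C7 and lands on C5. H7-C7 breaks. H7-C5 forms. C7-C9 rises to a double bond. C2-C4 rises to a double bond. C9-C2 drops to a single bond. C4-C5 drops to a single bond.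

Now the two groups. The 3-furyl ring has five ring atoms, one of them oxygen, and it is bonded through a ring carbon. The cyclobutyl ring has four ring atoms, all carbon. Either way, the ring is bonded directly to C7, an atom that loses a bond. C5, the atom that takes H7, carries no ring.

So I have my questions. Does the swap on C7 move the barrier, and by how much? What do the two transition states look like? Where does each step end?

I start with the barrier, and I fix the terms before any energy: the setting, unless another is named: electronic energy, ωB97M-V/def2-TZVP//B3LYP-D3(BJ)/def2-SVP, the gas phase, with a barrier measured from the reactant at its lowest located minimum. For the swap on C7, from the cyclobutyl member to the 3-furyl member the barrier in electronic energy above the reactant at its lowest located minimum at ωB97M-V/def2-TZVP//B3LYP-D3(BJ)/def2-SVP in the gas phase goes down by 2.3 kcal/mol, from 41.9 kcal/mol to 39.6 kcal/mol.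

Next, the transition states. The group stands on C7. The bond to ask about is H7-C7, and then H7-C5. What are the two distances in the cyclobutyl member? H7-C5 at the transition state of the cyclobutyl member, 1.49 Å, is longer than H7-C7, 1.43 Å. And in the 3-furyl member? H7-C7 at the transition state of the 3-furyl member, 1.42 Å, is shorter than H7-C5, 1.48 Å.

Now I compare the members directly. How far have the bonds come, and how evenly? By bond order is meant the Wiberg bond order in the IAO basis, at B3LYP-D3(BJ)/def2-SVP. Set side by side, the two members are about the same in the H7-C5 distance, the H7-C7 distance, the mean share of their change in bond order that the two forming and breaking bonds have made and the synchronicity, all at the transition state.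

Where on the path does the saddle point stand? The transition state is central in both members.

I move on to the end of the step, with the former H7 on C5. In the calculation, the reaction energy in electronic energy between the reactant and the product, each at its lowest located minimum at ωB97M-V/def2-TZVP//B3LYP-D3(BJ)/def2-SVP in the gas phase for the cyclobutyl member, 2.6 kcal/mol, is higher than that for the 3-furyl member, -0.3 kcal/mol.

One check remains: the barriers at the level used for the geometries. The calculation also says that the barrier in electronic energy above the reactant at its lowest located minimum at B3LYP-D3(BJ)/def2-SVP in the gas phase for the 3-furyl member, 36.4 kcal/mol, is lower than that for the cyclobutyl member, 39.7 kcal/mol.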